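How far is the barrier of this step corrected, and what margin do I keep for a further step like it?

Let us begin with the groups around the reacting atoms, as drawn: `C/[N:8]=[NH+:9]\[C-:5](C)O.C[CH3:7]>>C[NH:8][NH:9][C:5](C)(O)[CH2:7]C`. The bonds that change in this step: a carbon-carbon bond forms, a hydrogen-nitrogen bond forms, a carbon-hydrogen bond breaks and a nitrogen-nitrogen double bond becomes a single bond; the members of its class, steps that start from two molecules, drawn from a public data set and recomputed here, share this pattern. Membership goes by the changing bonds and by which of them share an atom, not by what else the molecules bear; the largest member has 9 non-hydrogen atoms.

The first molecule, `C/[N:8]=[NH+:9]\[C-:5](C)O`, is a short open chain that carries two formal charges. At one end stands N8, which bears a methyl group and is joined by a double bond to N9. N9 bears a hydrogen and the formal plus charge, and its other neighbour is C5. C5 bears the formal minus charge, a methyl group and a hydroxyl group. The second molecule, `C[CH3:7]`, is ethane; its reacting carbon C7 bears H7, two further hydrogens and a methyl group. The bond C7-H7 breaks. The new bond C5-C7 forms between the carbon with the formal minus charge and the ethane carbon, and N8-H7 forms at the nitrogen with the methyl group. The two molecules become one, `C[CH2:7][C:5](C)(O)[NH:9][NH:8]C`, which has no formal charge. In it C5 bears an ethyl group beside its methyl and hydroxyl groups, and N8 bears the former H7 beside its methyl group.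

Measured from the separated molecules, the two barriers share one level, B3LYP-D3(BJ)/def2-SVP in the gas phase, which also gave geometries and harmonic frequencies; in this class two molecules meet at the saddle point. No vibration is ever at rest; what all of them keep at absolute zero is the zero-point energy, and its change enters the barrier. In electronic energy the barrier is 30.0 kcal/mol, with zero-point energy 28.0 kcal/mol: this step's correction comes to -2.0 kcal/mol. 36 of this class's steps give a median correction of -1.1 kcal/mol; their middle four fifths span -2.0 kcal/mol to -0.4 kcal/mol; the step told here lies at the lower end of that range. For a further step of the class: its electronic barrier less 1.1 kcal/mol, margin 0.9 kcal/mol: enough in at least four of five counted steps. Here: 30.0 kcal/mol less 1.1 kcal/mol leaves 28.9 kcal/mol, against 28.0 kcal/mol computed: 0.9 kcal/mol apart, inside the margin.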